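`O=[c:8]1[o:6][c:2](-c2ccc(C(F)(F)F)o2)[n:5][s:1]1`

The drawn ring has five members. C8 carries a carbonyl oxygen and is bonded to S1 and O6. C2 is bonded to O6 and N5, and it bears a furan ring that carries a trifluoromethyl group. The step as drawn is `O=[c:8]1[o:6][c:2](-c2ccc(C(F)(F)F)o2)[n:5][s:1]1>>O=[C:8]=[O:6].FC(F)(F)c1ccc([C:2]#[N+:5][S-:1])o1`. As drawn, from left to right, this step is a loss of carbon dioxide from a 1,3,4-oxathiazol-2-one to a nitrile sulfide. Two bonds break, C2-O6 and S1-C8.

What should such a step cost, judged from the structures alone? The forecaster reasoned that the release of a very stable small molecule should help the fragmentation. It thought that the delocalization of the ring would have to be given up before that gain could arrive. The furyl group should lower the barrier somewhat through conjugation with the developing triple bond. The forecaster judged that the remote trifluoromethyl group would oppose this only slightly.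

And the end of the step? The forecaster argued that the gain from carbon dioxide would nearly cancel the cost of the high-energy dipole and the lost ring stabilization. It concluded that the fragmentation should be slightly uphill.

How high is the barrier? The level is ωB97M-V/def2-TZVP//B3LYP-D3(BJ)/def2-SVP in the gas phase and the energies are given in electronic energy, unless something else is named; a barrier is counted from the reactant at its lowest located minimum. The calculation finds a 44.7 kcal/mol barrier in electronic energy above the reactant at its lowest located minimum at ωB97M-V/def2-TZVP//B3LYP-D3(BJ)/def2-SVP in the gas phase. The blind forecast of 33.0 kcal/mol for the barrier in electronic energy above the reactant at its lowest located minimum at ωB97M-V/def2-TZVP//B3LYP-D3(BJ)/def2-SVP in the gas phase lies 11.7 kcal/mol under the calculated value.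

What becomes of this figure in the other kinds of energy? Zero-point energy brings a 42.6 kcal/mol barrier in electronic energy with zero-point energy above the reactant at its lowest located minimum at ωB97M-V/def2-TZVP//B3LYP-D3(BJ)/def2-SVP in the gas phase. Next comes a 43.1 kcal/mol barrier in enthalpy above the reactant at its lowest located minimum at ωB97M-V/def2-TZVP//B3LYP-D3(BJ)/def2-SVP in the gas phase. The free energy has a 41.3 kcal/mol barrier in free energy (harmonic, 1 atm) above the reactant at its lowest located minimum at ωB97M-V/def2-TZVP//B3LYP-D3(BJ)/def2-SVP in the gas phase.

The treatment of low modes after Grimme gives each vibration an entropy between that of a harmonic oscillator and that of a free rotor, closer to the rotor the softer the vibration, while zero-point energy and enthalpy stay harmonic. That treatment yields a 41.7 kcal/mol barrier in free energy (low modes after Grimme, 1 atm) above the reactant at its lowest located minimum at ωB97M-V/def2-TZVP//B3LYP-D3(BJ)/def2-SVP in the gas phase. The other standard state brings a 41.3 kcal/mol barrier in free energy (harmonic, 1 M) above the reactant at its lowest located minimum at ωB97M-V/def2-TZVP//B3LYP-D3(BJ)/def2-SVP in the gas phase and a 41.7 kcal/mol barrier in free energy (low modes after Grimme, 1 M) above the reactant at its lowest located minimum at ωB97M-V/def2-TZVP//B3LYP-D3(BJ)/def2-SVP in the gas phase.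

What do other levels give on the same geometries? With the saddle point and the minima on both sides kept as optimised at B3LYP-D3(BJ)/def2-SVP, the barrier in electronic energy above the reactant at its lowest located minimum in the gas phase comes to 35.9 kcal/mol at B3LYP-D3(BJ)/def2-SVP, 37.0 kcal/mol at B3LYP/6-31G(d), 43.6 kcal/mol at M06-2X/def2-TZVP and 44.7 kcal/mol at ωB97M-V/def2-TZVP. In electronic energy in the gas phase, the change from B3LYP-D3(BJ)/def2-SVP to B3LYP/6-31G(d)//B3LYP-D3(BJ)/def2-SVP raises the barrier, counted from the reactant at its lowest located minimum, by 1.1 kcal/mol. In electronic energy in the gas phase, the change from B3LYP-D3(BJ)/def2-SVP to M06-2X/def2-TZVP//B3LYP-D3(BJ)/def2-SVP raises the barrier, counted from the reactant at its lowest located minimum, by 7.7 kcal/mol.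

Where does the step lead? The path has a reaction energy in electronic energy between the minima at the two ends of the path at ωB97M-V/def2-TZVP//B3LYP-D3(BJ)/def2-SVP in the gas phase that comes to 18.2 kcal/mol. The geometry's own level has a reaction energy in electronic energy between the minima at the two ends of the path at B3LYP-D3(BJ)/def2-SVP in the gas phase that comes to 7.7 kcal/mol. The separated products show a reaction energy in electronic energy between the separate, relaxed molecules of the two sides at ωB97M-V/def2-TZVP//B3LYP-D3(BJ)/def2-SVP in the gas phase that comes to 22.4 kcal/mol. The blind forecast of 4.0 kcal/mol for the reaction energy in electronic energy between the separate, relaxed molecules of the two sides at ωB97M-V/def2-TZVP//B3LYP-D3(BJ)/def2-SVP in the gas phase lies 18.4 kcal/mol under the calculated value.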